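Notes on a pair, the propyl member and then the propanoyl member: `CCC[C@H:7]1[CH2:8][C:1](=O)[O:3]1>>CCC[CH:7]=[O:3].O=[C:1]=[CH2:8]` and `CCC(=O)[C@H:7]1[CH2:8][C:1](=O)[O:3]1>>CCC(=O)[CH:7]=[O:3].O=[C:1]=[CH2:8]`.

The two reactions drawn here belong to one class: read from left to right, each is a [2+2] cycloreversion of a beta-lactone to a ketene and a carbonyl compound.

Same in both: a four-membered lactone ring, and the same ketene coming out of it. Ring atoms, going round: carbonyl carbon C1, ring oxygen O3, C7, methylene carbon C8. C7 carries one hydrogen and the substituent, and it is a stereocentre. Two bonds break, C8-C7 and O3-C1, and no bond is drawn between atoms that were apart. C8-C1 rises to a double bond, and so does C7-O3. C1 and C8 end up as ketene, with C1 keeping its carbonyl oxygen; C7 and O3 become a new carbonyl group. The one group changed sits directly on C7, an atom that loses a bond: in the propyl member it is a straight three-carbon chain, in the propanoyl member a ketone carbonyl bonded to C7, with an ethyl group beyond it. The propyl member gives butanal; the propanoyl member gives a keto-aldehyde with the propanoyl group on aldehyde carbon C7.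

The zero of both barriers is the reactant at its lowest located minimum; each structure is the one optimised at B3LYP-D3(BJ)/def2-SVP, whatever the level of its energy; electronic energy and the gas phase apply to every barrier here; at 1.0 kcal/mol or less a gap counts as too close to call.

The barriers at M06-2X/def2-TZVP are 57.5 kcal/mol for the propyl member and 59.0 kcal/mol for the propanoyl member; between the two lies a gap of 1.5 kcal/mol, the propyl member being the lower.

The propyl member comes to a barrier of 57.8 kcal/mol at ωB97M-V/def2-TZVP, the propanoyl member to one of 59.1 kcal/mol; between the two lies a gap of 1.3 kcal/mol, the propyl member being the lower.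

The propyl member's barrier moves by +0.3 kcal/mol from M06-2X/def2-TZVP to ωB97M-V/def2-TZVP, the propanoyl member's by +0.1 kcal/mol: the gap (the propanoyl member's barrier less the propyl member's) goes from +1.5 kcal/mol to +1.3 kcal/mol and so moves by 0.2 kcal/mol.

For the 170 pairs counted in this class, which 138 reactions make up, the same change of level moves a barrier by 0.6 kcal/mol in the median and a pair's gap by 0.5 kcal/mol, sizes without sign; eight of ten gaps move by 0.9 kcal/mol or less; where the gap is called at M06-2X/def2-TZVP, in 134 pairs, the order holds at ωB97M-V/def2-TZVP in 115, turns in none and is too close to call in 19; this pair is one of those counted.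

If a further pair of this class is in question, carry the gap over from M06-2X/def2-TZVP to ωB97M-V/def2-TZVP unchanged and allow 0.9 kcal/mol, which covers eight cases of ten; the barriers themselves move somewhat further: 0.6 kcal/mol in the median against 0.5 kcal/mol, less than twice as far; none of these numbers says how accurate either level is.

Here the gap moves by 0.2 kcal/mol, which is within the allowance of 0.9 kcal/mol; the order of the two holds, with the propyl member the lower at M06-2X/def2-TZVP as at ωB97M-V/def2-TZVP.

How often such an estimate holds was counted on some computed cases of the class; for further cases it may hold less often.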